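The question is how high the barrier of the step `CC(C)(C)[c:2]1[n:5][n:8][cH:6][n:7][n:9]1.[CH:10]#[CH:4]>>CC(C)(C)[C@:2]12[N:5]=[N:8][C@H:6]([N:7]=[N:9]1)[CH:4]=[CH:10]2` stands and what its transition state looks like.

The forecaster thought that the four nitrogen atoms of the ring would pull electron density out of it and leave its lowest empty orbital low.

The step drawn here, read from left to right, is a Diels-Alder reaction of an azine with an alkyne.

Partner A is `CC(C)(C)[c:2]1[n:5][n:8][cH:6][n:7][n:9]1`, which bears C2, N5, C6, N7, N8 and N9, and partner B is `[CH:10]#[CH:4]`, which bears C4 and C10.

The ring of partner A has six atoms. C2 and C6 are its two carbons and they stand opposite each other, each flanked by two nitrogen atoms. C2 carries the tert-butyl group and C6 carries a hydrogen. Two bonds form, C2-C10 and C6-C4, so a bridge of two carbons spans the ring. C10-C4 is drawn as a triple bond in partner B and as a double bond in the product. C2-N5, C2-N9, N7-C6 and N8-C6 drop to single bonds, while N5-N8 and N9-N7 rise to double bonds, and the product is a bicycle with three bridges of two atoms each.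

The forecaster reasoned that the filled pi orbital of the alkyne would feed that low empty orbital of the ring. The forecaster judged partner B a mediocre reaction partner for want of a donor group that would raise its filled orbital. The tert-butyl group on C2 should release a little electron density and raise the empty orbital slightly. That effect should push the barrier upward. The same group should also resist the alkyne end that approaches C2. The forecaster concluded that C2-C10 would be the longer of the two forming bonds at the saddle point and that C6-C4 would be the shorter. The difference between them should stay small because one alkyl group would add little electronic asymmetry. The forecaster pictured forming bonds still distant from final single bonds yet inside van der Waals contact, and it concluded that the transition state would be central. The forecaster reasoned that the cost of organizing the two partners from their complex would add to the barrier, and it expected the thermal corrections to do the same.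

Now the calculation. Here the level is M06-2X/def2-TZVP//B3LYP-D3(BJ)/def2-SVP in the gas phase, energies are told in free energy (harmonic, 1 atm) and a barrier is measured from the complex of the two partners, save where something else is named. The frontier orbitals of the ring come out as the HOMO of partner A at -6.4 eV at B3LYP-D3(BJ)/def2-SVP and the LUMO of partner A at -3.0 eV at B3LYP-D3(BJ)/def2-SVP. Those of the alkyne are the HOMO of partner B at -8.0 eV at B3LYP-D3(BJ)/def2-SVP and the LUMO of partner B at 1.0 eV at B3LYP-D3(BJ)/def2-SVP. The gap from the HOMO of partner B to the LUMO of partner A at B3LYP-D3(BJ)/def2-SVP, 5.0 eV, is smaller than the gap from the HOMO of partner A to the LUMO of partner B at B3LYP-D3(BJ)/def2-SVP, 7.4 eV.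

For the height of the saddle point, the calculation gives a barrier of 26.3 kcal/mol in free energy (harmonic, 1 atm) above the complex of the two partners at M06-2X/def2-TZVP//B3LYP-D3(BJ)/def2-SVP in the gas phase. The blind forecast of 26.0 kcal/mol for the barrier in free energy (harmonic, 1 atm) above the complex of the two partners at M06-2X/def2-TZVP//B3LYP-D3(BJ)/def2-SVP in the gas phase proved 0.3 kcal/mol too low, which counts as a hit. The step as a whole comes to a -26.9 kcal/mol reaction energy in free energy (harmonic, 1 atm) between the minima at the two ends of the path at M06-2X/def2-TZVP//B3LYP-D3(BJ)/def2-SVP in the gas phase. As for the course of the path, along the path the bonds change in one stage.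

The optimised saddle point has C2-C10 measuring 2.23 Å at the transition state. The forecast of 2.32 Å for C2-C10 proved 0.09 Å too long, which counts as a hit. The other forming bond shows C6-C4 measuring 2.15 Å. The forecast of 2.18 Å for C6-C4 proved 0.03 Å too long, which counts as a hit. C6-C4 at the transition state, 2.15 Å, is shorter than C2-C10, 2.23 Å. Then come C2-C10 measuring 1.49 Å at the product end of the path and C6-C4 measuring 1.48 Å.

Charges are IAO charges and bond orders are Wiberg bond orders in the IAO basis, at B3LYP-D3(BJ)/def2-SVP. The substituted ring carbon starts as C2 with a charge of 0.23 e at the reactant end of the path and then appears as C2 with a charge of 0.19 e at the transition state. Its partner across the ring starts as C6 with a charge of 0.08 e at the reactant end of the path and then appears as C6 with a charge of 0.05 e at the transition state. Partner A has taken up 0.07 e of charge at the transition state, and partner B has given up 0.07 e of charge at the transition state.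

The two new contacts carry C2-C10 with a bond order of 0.30 at the transition state and C6-C4 with a bond order of 0.33. Around C2 the ring has C2-N9 with a bond order of 1.24 and C2-N5 with a bond order of 1.24. Around C6 it has N7-C6 with a bond order of 1.26 and N8-C6 with a bond order of 1.26. The two links between nitrogen atoms show N9-N7 with a bond order of 1.59 and N5-N8 with a bond order of 1.59. The alkyne keeps C10-C4 with a bond order of 2.56.

C6-C4 and C2-C10 are about equally far along at the transition state, with a synchronicity of 0.96 at the transition state. C2-C10 has covered 29% of the way to its product bond order at the transition state, and C6-C4 has covered 32% of the way to its product bond order. The two forming bonds have made 30% of their change in bond order on average. The blind forecast that the transition state would be central does not hold: the saddle point is early.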